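`[H]/[N:8]=[CH:6]\C.C[C:3](N)=[CH2:7]`

An amino group and a methyl group sit on C3 of the enamine in `[H]/[N:8]=[CH:6]\C.C[C:3](N)=[CH2:7]>>C[C:3]1(N)[NH:8][CH:6](C)[CH2:7]1`, and its other alkene carbon, C7, is a methylene end; the imine carries a methyl group and a hydrogen on C6 and a hydrogen on N8. A carbon-carbon bond forms, a carbon-nitrogen bond forms, a carbon-carbon double bond becomes a single bond and a carbon-nitrogen double bond becomes a single bond: this pattern the step shares with the other members of its class, steps that start from two molecules, all from a public data set, all recomputed alike. The class takes in which changing bonds share an atom and leaves out all else in a structure; in size the members go up to 10 non-hydrogen atoms. The imine `[H]/[N:8]=[CH:6]\C` is the one derived from acetaldehyde and ammonia, with three non-hydrogen atoms, and the enamine `[CH2:7]=[C:3](C)N` is the one derived from acetone and ammonia, with four. Both are neutral and open-chain as drawn. Two bonds form between them. The methylene end C7 meets the imine carbon C6, and the C7-C6 bond forms. The amino-bearing carbon C3 meets the imine nitrogen N8, and the C3-N8 bond forms. In the same step C3-C7 drops to a single bond and C6-N8 drops to a single bond. At the saddle point the reacting atoms C3, C7, C6 and N8 form a ring of four atoms. The product `C[CH:6]1[CH2:7][C:3](C)(N)[NH:8]1` is an azetidine, a saturated ring of four atoms with the sequence C3, N8, C6, C7: C3 now bears the amino and methyl groups, N8 one hydrogen, C6 the methyl group and one hydrogen, and C7 two hydrogens. Counted from the separated molecules: electronic energies, gas phase, geometries from B3LYP-D3(BJ)/def2-SVP throughout. Between M06-2X/def2-TZVP and ωB97M-V/def2-TZVP this step's barrier moves by -1.0 kcal/mol: from 46.4 kcal/mol to 45.4 kcal/mol. Among the 85 steps of its class computed alike the median move is -1.0 kcal/mol; between -2.0 kcal/mol and -0.4 kcal/mol lie eight of ten: this step lies inside that span. For a next step of this class computed alike, add the class's median to its barrier at M06-2X/def2-TZVP and allow 1.0 kcal/mol either way for the barrier at ωB97M-V/def2-TZVP: in the class itself that held for eight of ten or more of the steps. This step itself: 46.4 kcal/mol at M06-2X/def2-TZVP against 45.4 kcal/mol at ωB97M-V/def2-TZVP, 1.0 kcal/mol apart; with the median added 45.4 kcal/mol, 0.0 kcal/mol apart: within the allowance. This step belongs to the 85 steps counted.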